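`COC(=O)c1ccc([C:3]#[N+:7][CH-:2]/[CH:8]=[CH:5]\[CH3:1])cc1`

Notes to self on this step, starting from the drawing. C3 is the nitrile carbon: it carries the benzene ring, and the ester group stands para to it on that ring, with a methyl on the ester oxygen. Next to C3 stands N7 with the formal plus charge, and next to N7 stands C2 with the formal minus charge and one hydrogen. C2 carries the vinyl group, C8 and then C5, and C5 bears the methyl carbon C1, which holds H1. The chain C3, N7, C2, C8, C5, C1 has six atoms, and H1 goes from one end of it to the other.

The whole step as drawn: `COC(=O)c1ccc([C:3]#[N+:7][CH-:2]/[CH:8]=[CH:5]\[CH3:1])cc1>>COC(=O)c1ccc(/[CH:3]=[N:7]/[CH:2]=[CH:8]\[CH:5]=[CH2:1])cc1`.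

As drawn, from left to right, this step is a [1,6] shift of hydrogen from a methyl group, cis to the dipole on the far carbon of the vinyl group, to the nitrile carbon of a C-vinyl nitrile ylide, giving a 2-azatriene.

Reading the two sides against each other, H1-C3 forms and H1-C1 breaks. C1-C5 rises to a double bond, C8-C2 rises to a double bond, C5-C8 drops to a single bond, and C3-N7 drops from a triple to a double bond. C1 holds three hydrogens on the left and two on the right, and C3 holds none on the left and one on the right. Both formal charges are gone on the right, on N7 and on C2 alike. The ring and the ester group stand as drawn on both sides.

Open from the drawing alone: where the transition state lies, how high it stands, and what the reaction energy is.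

Conventions for these notes: unless something else is named, barriers are counted from the minimum at the reactant end of the path and given in electronic energy, in the gas phase, at B3LYP-D3(BJ)/def2-SVP. The charges are IAO charges and the bond orders are of Wiberg's kind, in the IAO basis.

The atoms to watch along the way are H1, C1 and C3: at 4% of the stretch of the path in which the bonds change, the electronic energy at B3LYP-D3(BJ)/def2-SVP in the gas phase is 4.0 kcal/mol above the minimum at the reactant end of the path, with H1-C3 at 2.10 Å (bond order 0.05), H1-C1 at 1.11 Å (0.90).

Where does the transition state lie? The transition state comes at 60% of the stretch of the path in which the bonds change.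

Back at H1, C1 and C3 there: at 60% of the stretch of the path in which the bonds change, the electronic energy at B3LYP-D3(BJ)/def2-SVP in the gas phase is 10.1 kcal/mol above the minimum at the reactant end of the path, with H1-C3 at 1.45 Å (bond order 0.37), H1-C1 at 1.29 Å (0.56).

Note that the point at 60% of that stretch is not the path's end: its energy stands 28.9 kcal/mol above the minimum at the product end of the path. The step has a -18.8 kcal/mol reaction energy between the minima at the two ends of the path, in electronic energy at B3LYP-D3(BJ)/def2-SVP in the gas phase.

How high is the barrier of the step? The climb comes out as a 10.1 kcal/mol barrier above the minimum at the reactant end of the path, in electronic energy at B3LYP-D3(BJ)/def2-SVP in the gas phase. Beside it stands a 13.1 kcal/mol barrier above the minimum at the reactant end of the path, in electronic energy at ωB97M-V/def2-TZVP//B3LYP-D3(BJ)/def2-SVP in the gas phase. Along the path the bonds change in one stage.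

And how does the transition state class by its two bonds, early, central or late? At the transition state the two forming and breaking bonds stand, on average, at 41% of their change in bond order; under 40% counts as early and over 60% as late, so it is central; the per cent of the stretch measures something else, the place on the way.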